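Start with the drawing, and with what hangs on each reacting atom: `C/[N+:2]([CH2-:6])=[CH:7]/[C:9](C)=O.CO/[CH:5]=[CH:3]/C>>CO[C@@H:5]1[CH2:6][N:2](C)[C@H:7]([C:9](C)=O)[C@H:3]1C`. In the first molecule N2 carries a methyl group and a formal positive charge. C6 next to it is a bare methylene end with the formal negative charge. C7 on the other side of N2 carries one hydrogen and an acetyl group, and it has a double bond to N2. In the second molecule C5 carries a methoxy group and C3 carries a methyl group. As drawn, from left to right, this step is a 1,3-dipolar cycloaddition of an azomethine ylide to an alkene. Two new bonds, C7-C3 and C6-C5, form, and C3-C5 and N2-C7 each drop to a single bond. The product is a five-membered ring with one nitrogen in it.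

The forecaster reasoned that the acetyl group would draw off the negative charge of the ylide and make it less nucleophilic. The forecaster thought that the methoxy group would raise the orbitals of the alkene and weaken the main orbital interaction. Both effects should push the barrier up from the very low values of plain ylides with acceptor alkenes. The barrier should stay clearly positive. The forecaster reasoned that the ylide was a high-energy species. Two carbon-carbon single bonds would replace the pi bond of the alkene and the delocalized pi system of the ylide. The lost conjugation at the acetyl and methoxy groups should cost some energy, and the step should still run strongly downhill.

Now to the calculation, where the transition state is endo and has the acetyl carbonyl group s-cis to the reacting N2-C7 double bond. Endo and exo go by the alkene's methyl group here, and not by its ether group. For the height of the climb, unless something else is named, barriers are counted from the separated molecules and given in electronic energy, in the gas phase, at ωB97M-V/def2-TZVP//B3LYP-D3(BJ)/def2-SVP. The calculation finds a barrier of 11.5 kcal/mol in electronic energy above the separated molecules at ωB97M-V/def2-TZVP//B3LYP-D3(BJ)/def2-SVP in the gas phase. The blind forecast of 13.0 kcal/mol for the barrier in electronic energy above the separated molecules at ωB97M-V/def2-TZVP//B3LYP-D3(BJ)/def2-SVP in the gas phase came out 1.5 kcal/mol too high, which counts as a hit.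

A climb also needs a place to start, and the two molecules offer a second one once they lie side by side. From that place the path shows a barrier of 18.4 kcal/mol in electronic energy above the complex of the two partners at ωB97M-V/def2-TZVP//B3LYP-D3(BJ)/def2-SVP in the gas phase. Counted from the complex of the two partners the barrier in electronic energy at B3LYP-D3(BJ)/def2-SVP in the gas phase is 9.1 kcal/mol higher than counted from the separated molecules. One caution: in a basis of this size each partner borrows the other's basis functions once the two are close, which lowers the complex and the transition state by a few kcal/mol against the separated molecules (basis-set superposition).

Next come the same structures under other methods. The barrier in electronic energy above the separated molecules in the gas phase, always with the saddle point and the minima on both sides as optimised at B3LYP-D3(BJ)/def2-SVP, comes to 6.4 kcal/mol at B3LYP-D3(BJ)/def2-SVP, 7.0 kcal/mol at M06-2X/6-31G(d), 8.4 kcal/mol at ωB97X-D/def2-SVP and 11.5 kcal/mol at ωB97M-V/def2-TZVP. Set against the method that supplied the structures, in electronic energy in the gas phase, the change from B3LYP-D3(BJ)/def2-SVP to M06-2X/6-31G(d)//B3LYP-D3(BJ)/def2-SVP moves the barrier, counted from the separated molecules, by 0.6 kcal/mol: the two values count as about the same. In electronic energy in the gas phase, the change from B3LYP-D3(BJ)/def2-SVP to ωB97X-D/def2-SVP//B3LYP-D3(BJ)/def2-SVP raises the barrier, counted from the separated molecules, by 2.0 kcal/mol.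

Solvent comes last, first the mild one. At B3LYP-D3(BJ)/def2-SVP, in electronic energy, a conductor-like polarizable continuum model of toluene in place of the gas phase raises the barrier, counted from the separated molecules, by 1.6 kcal/mol, and at B3LYP-D3(BJ)/def2-SVP, in electronic energy, the SMD (solvation model based on density) continuum model of toluene in place of the gas phase raises the barrier, counted from the separated molecules, by 2.1 kcal/mol. Then the other one. At B3LYP-D3(BJ)/def2-SVP, in electronic energy, a conductor-like polarizable continuum model of acetonitrile in place of the gas phase raises the barrier, counted from the separated molecules, by 2.9 kcal/mol, and at B3LYP-D3(BJ)/def2-SVP, in electronic energy, the SMD (solvation model based on density) continuum model of acetonitrile in place of the gas phase raises the barrier, counted from the separated molecules, by 2.9 kcal/mol.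

That leaves where the step ends up. The ring closure brings a reaction energy that comes to -54.6 kcal/mol in electronic energy between the separate, relaxed molecules of the two sides at ωB97M-V/def2-TZVP//B3LYP-D3(BJ)/def2-SVP in the gas phase. The blind forecast of -44.0 kcal/mol for the reaction energy in electronic energy between the separate, relaxed molecules of the two sides at ωB97M-V/def2-TZVP//B3LYP-D3(BJ)/def2-SVP in the gas phase came out 10.6 kcal/mol too high. The path has a reaction energy that comes to -38.9 kcal/mol in electronic energy between the minima at the two ends of the path at ωB97M-V/def2-TZVP//B3LYP-D3(BJ)/def2-SVP in the gas phase. The calculation also holds a reaction energy that comes to -29.7 kcal/mol in electronic energy between the minima at the two ends of the path at B3LYP-D3(BJ)/def2-SVP in the gas phase.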